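The reactant end of the path holds two molecules, a nitrone and an alkene, and the step is drawn with its atoms labelled: `CC(=O)/[CH:9]=[N+:3](/C)[O-:8].C/[CH:4]=[CH:1]/CC#N>>CC(=O)[C@H:9]1[N:3](C)[O:8][C@H:1](CC#N)[C@H:4]1C`. The step drawn here, read from left to right, is a 1,3-dipolar cycloaddition of a nitrone to an alkene.

In the first molecule C9 is double-bonded to N3, and N3 in turn carries a methyl group and O8. N3 bears a formal positive charge, O8 a formal negative one. C9 carries a hydrogen and an acetyl group. In the second molecule C4 and C1 share the double bond: C4 carries a methyl group, C1 a methylene group that ends in the cyano group, and each of the two also carries a hydrogen.

Reading across the arrow, C9-C4 is a new bond and O8-C1 is a new bond, so two bonds form. The drawn product holds a ring of five atoms, running C9, N3, O8, C1, C4 and back to C9. C9-N3 drops to a single bond, and C4-C1 drops to a single bond. The formal charges on N3 and O8 are gone from the drawing of the product. The transition state on this path is exo, with the carbonyl of the acetyl group turned s-trans to the reacting C9-N3 double bond.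

All of this comes from the drawing; what the atoms do between the two ends comes from the calculation. Unless something else is named, an energy here is an electronic energy at B3LYP-D3(BJ)/def2-SVP in the gas phase and a barrier is counted from the complex of the two partners. The bond orders are of Wiberg's kind, in the IAO basis and the charges are IAO charges. Take the pairs that are to be joined, C9 with C4 and O8 with C1: how far apart do they stand at the start of the stretch in which the bonds change? Once 4% of the stretch of the path in which the bonds change lies behind, the electronic energy at B3LYP-D3(BJ)/def2-SVP in the gas phase has come to 9.0 kcal/mol above the complex of the two partners; C9-C4 measures 2.77 Å (bond order 0.05), O8-C1 measures 2.53 Å (0.06).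

Where does the transition state lie? The transition state is reached at 52% of the stretch of the path in which the bonds change. Judged by how far the bond changes have come at the transition state, 42% on average (under 40% early, over 60% late), the transition state is central; the per cent of the stretch says where it lies on the way, which is another measure.

How high does the climb go? It comes to a barrier of 22.0 kcal/mol at B3LYP-D3(BJ)/def2-SVP in the gas phase, in electronic energy, above the complex of the two partners. Beside it stands a barrier of 24.9 kcal/mol at ωB97M-V/def2-TZVP//B3LYP-D3(BJ)/def2-SVP in the gas phase, in electronic energy, above the complex of the two partners.

The path runs in one stage. Do C9-C4 and O8-C1 change together or one after the other? Along the path C9-C4 and O8-C1 change together.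

And where does each of the two bonds pass the middle of its change? C9-C4 reaches half of its change at 58% of the stretch of the path in which the bonds change, and O8-C1 reaches half of its change at 59% of that stretch.

How do the two stand against each other at the transition state? C9-C4 and O8-C1 are about equally far along at the transition state.

Next, the distances at C9-C4 and O8-C1 once again. Once 51% of the stretch of the path in which the bonds change lies behind, the electronic energy at B3LYP-D3(BJ)/def2-SVP in the gas phase has come to 22.0 kcal/mol above the complex of the two partners; C9-C4 measures 2.20 Å (bond order 0.38), O8-C1 measures 2.05 Å (0.38).

The point at 51% of that stretch is not the path's end: its energy stands 37.3 kcal/mol above the minimum at the product end of the path. The calculation gives a reaction energy of -15.3 kcal/mol at B3LYP-D3(BJ)/def2-SVP in the gas phase, in electronic energy, between the minima at the two ends of the path.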